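Which groups sit on the reacting atoms? In `[CH:3]#[N+:1][CH2-:8].COC(=O)[C:4]#[N:7]>>COC(=O)[C:4]1=[N:7][CH2:8][N:1]=[CH:3]1`, the left-hand side holds two molecules. In the nitrile, C4 carries the methyl ester group and is triply bonded to N7. In the ylide, C3 bears one hydrogen and is triply bonded to N1, which has the formal positive charge. N1 is also bonded to C8, a methylene end with the formal negative charge.

The step drawn here, read from left to right, is a 1,3-dipolar cycloaddition of a nitrile ylide to a nitrile.

What stands on the right? The product is one neutral molecule with a five-membered ring. Round that ring run C3, C4, N7, C8 and N1.

Which bonds are new? Two bonds form: C3-C4 and C8-N7.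

What is gone? No bond breaks as drawn, and both formal charges are gone. C4-N7 is triple on the left and double in the ring. The triple bond of the ylide is a double bond between N1 and C3 in the ring.

One set of geometries, optimised at B3LYP-D3(BJ)/def2-SVP, serves both levels; by reaction energy is meant the difference between the separate, relaxed molecules of the two sides; all energies are electronic energies in the gas phase.

From M06-2X/def2-TZVP to ωB97M-V/def2-TZVP this step's reaction energy goes from -67.8 kcal/mol to -70.7 kcal/mol; the shift is -2.9 kcal/mol.

Over 39 counted steps of this class, the shift has its median at -3.8 kcal/mol; -4.1 kcal/mol to -3.3 kcal/mol holds eight of ten; this step, one of those counted, lies over that span.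

On a further step of the class, the reaction energy at ωB97M-V/def2-TZVP is estimated as the one at M06-2X/def2-TZVP less 3.8 kcal/mol; 0.5 kcal/mol is the margin (how far that span reaches from its median); it is the shift's spread that the margin measures: how near either level comes to the true value is another matter.

For this step the rule yields -67.8 kcal/mol less 3.8 kcal/mol, that is -71.6 kcal/mol, against -70.7 kcal/mol at ωB97M-V/def2-TZVP, a gap of 0.9 kcal/mol, outside the margin.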